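The forecaster thought first of a formyl group walking from one nitrogen to its neighbour. In the starting compound `N[N:8]([N:5]=[O:1])[CH:4]=O`, N8 carries an amino group, the nitroso nitrogen N5 and the formyl carbon C4. In `N/[N:8]=[N+:5](\[O-:1])[CH:4]=O`, C4 sits on N5, N8 is drawn with a double bond to N5, N5-O1 has dropped to a single bond, and N5 bears a formal positive charge against a negative one on O1. C4-N5 forms and N8-C4 breaks. The two nitrogens stay joined throughout, so C4 has to bridge them in a ring of three atoms on the way across.

On the height of the climb, the forecaster reasoned that the lone pair on N5 is tied up in the nitroso group and would attack the formyl carbon poorly. It reasoned that the delocalisation across the nitrosamine would have to be given up as the bridge forms. The forecaster argued that the carbonyl would be bent out of conjugation with both nitrogens in the small ring. From all this the forecaster expected a demanding step, harder than a rotation or a proton shift.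

On the look of the saddle point, the forecaster judged that the new nitrogen-nitrogen double bond would roughly repay the lost conjugation. Both ends of the path should then lie close in energy, and the forecaster concluded that the transition state would be central. Both partial bonds to C4 were expected to be stretched. The forecaster thought that N8 would keep the tighter hold on C4, so that the breaking bond should be the shorter of the two.

Now the calculated geometry. At the top of the path the bridge shows C4-N5 at 1.79 Å and N8-C4 at 1.82 Å at the transition state. A word on the bookkeeping: the bond orders are of Wiberg's kind, in the IAO basis and the charges are IAO charges. The calculation then gives C4-N5 with a bond order of 0.44 at the transition state and N8-C4 with a bond order of 0.42. By the calculation, on average the two forming and breaking bonds stand at 55% of their change in bond order.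

For the energies, what follows is electronic energy at B3LYP-D3(BJ)/def2-SVP in the gas phase wherever nothing else is named, with each barrier counted from the minimum at the reactant end of the path. The calculation gives a 39.9 kcal/mol barrier in electronic energy above the minimum at the reactant end of the path at B3LYP-D3(BJ)/def2-SVP in the gas phase. Across the whole step it gives a reaction energy of 5.1 kcal/mol in electronic energy between the minima at the two ends of the path at B3LYP-D3(BJ)/def2-SVP in the gas phase. At this level the step is more uphill than the forecaster expected in placing both ends close in energy.

That leaves the guesses, one at a time. On the climb: the blind forecast of 36.0 kcal/mol for the barrier in electronic energy above the minimum at the reactant end of the path at B3LYP-D3(BJ)/def2-SVP in the gas phase came out 3.9 kcal/mol too low. On the place of the saddle point along the path: the blind forecast that the transition state would be central holds: the saddle point is central. On the new bond to C4: the blind forecast of 1.90 Å for C4-N5 at the transition state came out 0.11 Å too long, which counts as a hit. On the old bond to C4: the forecast of 1.70 Å for N8-C4 came out 0.12 Å too short, which counts as a hit.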